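Let us begin with what the board shows. We have two molecules, `C[Si:6](C)(C)[C@@H:1]1[CH:2]=[CH:7][CH:4]=[C:5]1c1ccco1` and `C[Si:6](C)(C)[C@H:1]1[CH:2]=[CH:7][CH:4]=[C:5]1c1ncco1`. Each is a five-membered carbon ring with a trimethylsilyl group on C1 and a heterocycle on the neighbouring C5. The silicon moves across from C1 to C5. Si6-C5 forms and Si6-C1 breaks. The one thing we change sits on C5, the very atom that gains the silicon: the 2-furyl group in one member, the oxazol-2-yl group in the other.

What should that change do? The forecaster pictured silicon bridging both carbons in the transition state, with negative charge spread over the ring. It reasoned that an acceptor on the receiving carbon should stabilize that charge. The forecaster judged the oxazol-2-yl group to be the stronger acceptor. It also expected a weak contact between the oxazole nitrogen lone pair and the silicon. The forecaster thought that the oxazol-2-yl group would lose conjugation as C5 went tetrahedral, but it judged this the weaker effect. The forecaster concluded that the oxazol-2-yl member would have the lower barrier and guessed a size for the gap.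

Barriers are counted from the reactant at its lowest located minimum; unless something else is named they are given in electronic energy, in the gas phase, at ωB97M-V/def2-TZVP//B3LYP-D3(BJ)/def2-SVP. The blind forecast that the oxazol-2-yl member would have the lower barrier holds: the barrier in electronic energy above the reactant at its lowest located minimum at ωB97M-V/def2-TZVP//B3LYP-D3(BJ)/def2-SVP in the gas phase for the oxazol-2-yl member, 14.0 kcal/mol, is lower than that for the 2-furyl member, 15.4 kcal/mol. On the size of the gap, the blind forecast of 2.0 kcal/mol for the gap by which the oxazol-2-yl member would lie below the other, both barriers taken in electronic energy above the reactant at its lowest located minimum at ωB97M-V/def2-TZVP//B3LYP-D3(BJ)/def2-SVP in the gas phase, came out 0.6 kcal/mol too large, which counts as a hit. For the comparison that comes next, the barrier in electronic energy above the reactant at its lowest located minimum at ωB97M-V/def2-TZVP//B3LYP-D3(BJ)/def2-SVP in the gas phase of the oxazol-2-yl member lies 1.4 kcal/mol below that of the 2-furyl member.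

We turn now to the saddle point of each member and ask about the bonds on silicon. The group stands on C5. Our next question is Si6-C5, the new bond on that carbon, and then Si6-C1, the bond that is lost. We read the two distances as a pair. Si6-C5 at the transition state of the 2-furyl member, 2.24 Å, and Si6-C1, 2.25 Å, are about the same. Now the other member. Si6-C5 at the transition state of the oxazol-2-yl member, 2.25 Å, and Si6-C1, 2.24 Å, are about the same.

To say how far the bonds have come, we need a scale. Bond orders are Wiberg bond orders in the IAO basis, at B3LYP-D3(BJ)/def2-SVP. On the position along the path, the transition state is central in both members. Setting the two saddle points side by side, the two members are about the same in the Si6-C5 distance, the Si6-C1 distance, the share of its change in bond order that Si6-C5 has made and the share of its change in bond order that Si6-C1 has made, all at the transition state.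

Where the step ends, the reaction energy in electronic energy between the separate, relaxed molecules of the two sides at ωB97M-V/def2-TZVP//B3LYP-D3(BJ)/def2-SVP in the gas phase for the 2-furyl member, 5.3 kcal/mol, is higher than that for the oxazol-2-yl member, 4.2 kcal/mol. We close with a second pair of barriers: the barrier in electronic energy above the reactant at its lowest located minimum at B3LYP-D3(BJ)/def2-SVP in the gas phase for the 2-furyl member, 17.4 kcal/mol, and that for the oxazol-2-yl member, 16.8 kcal/mol, are about the same.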